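Two bonds have to be made in `O=C1CC/[N+:3](=[CH:4]/c2ccccc2)[N-:6]1.[CH2:9]=[O:8]>>O=C1CC[N:3]2[C@H:4](c3ccccc3)[CH2:9][O:8][N:6]12`: C4-C9 and N6-O8. Nothing is drawn as breaking completely: C4-N3 drops to a single bond, and C9-O8 drops to a single bond. C4 carries the phenyl ring, N3 carries the formal positive charge and N6 the formal negative charge, while C9 and O8 are the two atoms of the carbonyl group. The product has two five-membered rings that share a nitrogen-nitrogen bond. The step drawn here, read from left to right, is a 1,3-dipolar cycloaddition of an azomethine imine to a carbonyl group. This way round is one of two ways in which these two partners could add; calculation alone does not settle which way such partners take in an experiment.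

The saddle point and the minima on both sides were optimised at B3LYP-D3(BJ)/def2-SVP, and every other level here is a single point on those structures. How high is the barrier of this step, and how far does its number differ from one level to the next? What reaction energy goes with each level? For all that comes next, unless something else is named, barriers are counted from the separated molecules and given in electronic energy, in the gas phase, at B3LYP-D3(BJ)/def2-SVP. The geometry's own level gives a barrier of 19.7 kcal/mol at B3LYP-D3(BJ)/def2-SVP in the gas phase, in electronic energy, above the separated molecules. Beside it stands a reaction energy of 15.3 kcal/mol at B3LYP-D3(BJ)/def2-SVP in the gas phase, in electronic energy, between the separate, relaxed molecules of the two sides.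

Next come the two levels that carry the same functional name as the geometry's own level. One of them returns a barrier of 24.8 kcal/mol at B3LYP/6-31G(d)//B3LYP-D3(BJ)/def2-SVP in the gas phase, in electronic energy, above the separated molecules. Alongside it comes a reaction energy of 20.1 kcal/mol at B3LYP/6-31G(d)//B3LYP-D3(BJ)/def2-SVP in the gas phase, in electronic energy, between the separate, relaxed molecules of the two sides. Going from B3LYP-D3(BJ)/def2-SVP to B3LYP/6-31G(d)//B3LYP-D3(BJ)/def2-SVP, in electronic energy in the gas phase, raises the barrier, counted from the separated molecules, by 5.1 kcal/mol. The other returns a barrier of 24.1 kcal/mol at B3LYP-D3(BJ)/def2-TZVP//B3LYP-D3(BJ)/def2-SVP in the gas phase, in electronic energy, above the separated molecules. Alongside it comes a reaction energy of 20.7 kcal/mol at B3LYP-D3(BJ)/def2-TZVP//B3LYP-D3(BJ)/def2-SVP in the gas phase, in electronic energy, between the separate, relaxed molecules of the two sides. Going from B3LYP-D3(BJ)/def2-SVP to B3LYP-D3(BJ)/def2-TZVP//B3LYP-D3(BJ)/def2-SVP, in electronic energy in the gas phase, raises the barrier, counted from the separated molecules, by 4.4 kcal/mol.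

Three levels with other functional names remain, and two of these carry the same basis set, which places them side by side here. The first of the pair returns a barrier of 22.3 kcal/mol at M06-2X/6-311+G(d,p)//B3LYP-D3(BJ)/def2-SVP in the gas phase, in electronic energy, above the separated molecules. With it goes a reaction energy of 10.2 kcal/mol at M06-2X/6-311+G(d,p)//B3LYP-D3(BJ)/def2-SVP in the gas phase, in electronic energy, between the separate, relaxed molecules of the two sides. Going from B3LYP-D3(BJ)/def2-SVP to M06-2X/6-311+G(d,p)//B3LYP-D3(BJ)/def2-SVP, in electronic energy in the gas phase, raises the barrier, counted from the separated molecules, by 2.6 kcal/mol. The second of the pair returns a barrier of 21.1 kcal/mol at ωB97X-D/6-311+G(d,p)//B3LYP-D3(BJ)/def2-SVP in the gas phase, in electronic energy, above the separated molecules. With it goes a reaction energy of 11.5 kcal/mol at ωB97X-D/6-311+G(d,p)//B3LYP-D3(BJ)/def2-SVP in the gas phase, in electronic energy, between the separate, relaxed molecules of the two sides. Going from B3LYP-D3(BJ)/def2-SVP to ωB97X-D/6-311+G(d,p)//B3LYP-D3(BJ)/def2-SVP, in electronic energy in the gas phase, raises the barrier, counted from the separated molecules, by 1.4 kcal/mol. The remaining level, with a basis set of its own among these three, returns a barrier of 20.6 kcal/mol at ωB97M-V/def2-TZVP//B3LYP-D3(BJ)/def2-SVP in the gas phase, in electronic energy, above the separated molecules. With it goes a reaction energy of 8.0 kcal/mol at ωB97M-V/def2-TZVP//B3LYP-D3(BJ)/def2-SVP in the gas phase, in electronic energy, between the separate, relaxed molecules of the two sides. Going from B3LYP-D3(BJ)/def2-SVP to ωB97M-V/def2-TZVP//B3LYP-D3(BJ)/def2-SVP, in electronic energy in the gas phase, moves the barrier, counted from the separated molecules, by 0.9 kcal/mol: the two values count as about the same.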